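How high is the barrier for a silicon atom to pass from one oxygen to the other, and how much of it hangs on the single group attached to the carbon between the two oxygen-bearing carbons? The difluoromethyl member starts from `CC[C:5](=[O:1])/[C:6](=[C:2](/C)[O:7][SiH:8](C)C)C(F)F`. Here C5 carries an ethyl group and the carbonyl oxygen O1, C2 carries a methyl group and O7, and Si8 sits on O7 with its two methyl groups and its hydrogen. In the step, O1-Si8 forms and O7-Si8 breaks. C5-C6 rises to a double bond and C6-C2 drops to a single bond, while C2-O7 rises to a double bond and O1-C5 drops to a single bond. The fluoro member, `CC[C:5](=[O:1])/[C:6](F)=[C:2](/C)[O:7][SiH:8](C)C`, has a fluorine on C6 where the first has the difluoromethyl group, and nothing else is altered. C6 itself neither forms nor breaks a bond. It is joined to both C5 and C2, the two carbons that hold the oxygens between which Si8 travels.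

Three questions stand open. What does the exchange on C6 do to the barrier? Does it alter the transition state at the two bonds to silicon? Does it alter where the step ends?

Throughout, barriers are counted from the reactant at its lowest located minimum; unless something else is named they are given in electronic energy, in the gas phase, at ωB97M-V/def2-TZVP//B3LYP-D3(BJ)/def2-SVP. The calculation finds that going from the difluoromethyl member to the fluoro member raises the barrier in electronic energy above the reactant at its lowest located minimum at ωB97M-V/def2-TZVP//B3LYP-D3(BJ)/def2-SVP in the gas phase by 3.6 kcal/mol, from 6.2 kcal/mol to 9.8 kcal/mol.

Now the two transition states, and here by bond order is meant the Wiberg bond order in the IAO basis, at B3LYP-D3(BJ)/def2-SVP. The incoming bond comes up for inspection, then the outgoing one. How far has O1-Si8 come in each member? How far has O7-Si8 gone? How evenly do the two move? In the optimised structures, the two members are about the same in the mean share of their change in bond order that the two forming and breaking bonds have made, the share of its change in bond order that O1-Si8 has made, the share of its change in bond order that O7-Si8 has made and the synchronicity, all at the transition state. As for the place of the saddle point on the path, the transition state is central in both members.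

Each step ends with silicon on O1 and a carbonyl group at C2-O7. As computed, the reaction energy in electronic energy between the separate, relaxed molecules of the two sides at ωB97M-V/def2-TZVP//B3LYP-D3(BJ)/def2-SVP in the gas phase for the difluoromethyl member, -0.1 kcal/mol, and that for the fluoro member, 0.0 kcal/mol, are about the same.

How far the effect on the barrier hangs on the method can be judged from one further comparison of the pair, to be read beside the one above: the barrier in electronic energy above the reactant at its lowest located minimum at B3LYP-D3(BJ)/def2-SVP in the gas phase for the difluoromethyl member, 5.7 kcal/mol, is lower than that for the fluoro member, 9.6 kcal/mol.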